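Which bonds have to be made and broken in `CCC[C:4]([CH:8]=[CH2:7])=[CH2:5].C/[CH:3]=[CH:1]\[N+](=O)[O-]>>CCC[C:4]1=[CH:8][CH2:7][C@@H:1]([N+](=O)[O-])[C@@H:3](C)[CH2:5]1`? The labels settle that much. C7-C1 and C5-C3 are the new bonds. C1-C3 drops to a single bond, as do C4-C5 and C7-C8, while C8-C4 rises to a double bond. The chain C5, C4, C8, C7 is joined at its two ends to C3 and C1, so a six-membered ring closes, with the nitro group on C1, the methyl group on C3 and the propyl chain on C4.

As drawn, from left to right, this step is a Diels-Alder reaction.

A sceptic stops there and asks what has actually been located. The saddle point and the minima on both sides were optimised at B3LYP-D3(BJ)/def2-SVP, in gas phase. At that saddle point the reacting atoms form a ring of six atoms, and the transition state is exo, with the nitro group as the reference group. Every other level enters as a single point on those geometries.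

A barrier quoted for this step is always a barrier at some level, and a careful reader has to ask for the level each time. What does going to PBE0-D3(BJ)/def2-SVP do to it? What does going to ωB97M-V/def2-TZVP do? How large is each shift, and in which direction? Before any energy is read, its terms need fixing: unless something else is named, barriers are counted from the separated molecules and given in electronic energy, in the gas phase, at B3LYP-D3(BJ)/def2-SVP.

In the calculation, going from B3LYP-D3(BJ)/def2-SVP to PBE0-D3(BJ)/def2-SVP//B3LYP-D3(BJ)/def2-SVP, in electronic energy in the gas phase, lowers the barrier, counted from the separated molecules, by 1.6 kcal/mol. On the second single point, the calculation finds that going from B3LYP-D3(BJ)/def2-SVP to ωB97M-V/def2-TZVP//B3LYP-D3(BJ)/def2-SVP, in electronic energy in the gas phase, raises the barrier, counted from the separated molecules, by 6.9 kcal/mol.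

A shift is a difference, though, and a difference leaves open where the barrier stands. What is its height at each level? The optimised structures give the step an 11.7 kcal/mol barrier in electronic energy above the separated molecules at B3LYP-D3(BJ)/def2-SVP in the gas phase. With the first single point, the step faces a 10.1 kcal/mol barrier in electronic energy above the separated molecules at PBE0-D3(BJ)/def2-SVP//B3LYP-D3(BJ)/def2-SVP in the gas phase. With the second, the step faces an 18.6 kcal/mol barrier in electronic energy above the separated molecules at ωB97M-V/def2-TZVP//B3LYP-D3(BJ)/def2-SVP in the gas phase.

One question remains: what separates the two sides of the reaction at each level? The calculation assigns the step a -51.3 kcal/mol reaction energy in electronic energy between the separate, relaxed molecules of the two sides at B3LYP-D3(BJ)/def2-SVP in the gas phase. The first single point brings a -61.3 kcal/mol reaction energy in electronic energy between the separate, relaxed molecules of the two sides at PBE0-D3(BJ)/def2-SVP//B3LYP-D3(BJ)/def2-SVP in the gas phase. The second single point brings a -51.9 kcal/mol reaction energy in electronic energy between the separate, relaxed molecules of the two sides at ωB97M-V/def2-TZVP//B3LYP-D3(BJ)/def2-SVP in the gas phase.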